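Two bonds define the step `CO[B:7](OC)[C@@H:8]1[CH:3]=[CH:1][CH:5]=[C:6]1C#N>>CO[B:7](OC)[C@H:3]1[CH:8]=[C:6](C#N)[CH:5]=[CH:1]1`: B7-C3 has to be made, and B7-C8 has to be broken. The step drawn here, read from left to right, is a [1,5]-sigmatropic shift of a boryl group around a cyclopentadiene ring. The reactant `CO[B:7](OC)[C@@H:8]1[CH:3]=[CH:1][CH:5]=[C:6]1C#N` is a five-membered carbon ring that carries a boryl group and a cyano group. The boron atom B7 bears two methoxy groups and is attached to C8, the one ring carbon with four single bonds; its other substituent is a hydrogen, and its ring neighbours are C3 and C6. C3 bears a hydrogen and C6 bears the cyano group, and the two ring double bonds are drawn as C3-C1 and C5-C6, with C1-C5 a single bond between them. C1 and C5 each bear a hydrogen. In the product `CO[B:7](OC)[C@@H:3]1[CH:1]=[CH:5][C:6](C#N)=[CH:8]1`, C3 is the ring carbon with four single bonds, bearing B7 and a hydrogen, and C8 bears a hydrogen alone. C8-C6 rises to a double bond, C1-C5 rises to a double bond, C3-C1 drops to a single bond, and C5-C6 drops to a single bond. Geometries from B3LYP-D3(BJ)/def2-SVP; on them electronic energies in the gas phase, barriers from the reactant at its lowest located minimum. From B3LYP/def2-SVP to B3LYP-D3(BJ)/def2-SVP this step's barrier goes from 15.4 kcal/mol to 16.2 kcal/mol: by +0.8 kcal/mol. In its class, 61 steps computed alike, the same change comes to 0.0 kcal/mol in the median and to between -0.9 kcal/mol and +0.8 kcal/mol in eight of ten: this step lies at the upper edge of that span. The class's median move is small, 0.0 kcal/mol, so it is the allowance that counts; what carries over to a next step computed alike is the barrier at B3LYP/def2-SVP plus the class's median, with an allowance of 0.9 kcal/mol, as an estimate of the barrier at B3LYP-D3(BJ)/def2-SVP: of the steps counted, eight of ten or more bear that out. Taken as it is, this step's barrier at B3LYP/def2-SVP misses the one at B3LYP-D3(BJ)/def2-SVP by 0.8 kcal/mol; the class's median added gives a sum of 15.4 kcal/mol, 0.8 kcal/mol away: within the allowance. The 61 steps counted do not include this step.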